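I read the drawn structures before anything else. The methyl member is `[H]/N=[C:8]([O:9]C)/[C:2](C)=[CH:5]\C`, and it gives `C[O:9][CH:5](C)[C:2](C)=[C:8]=N`. The hydrogen member is `[H]/N=[C:8]([OH:9])/[C:2](C)=[CH:5]\C`, and it gives `C[CH:5]([OH:9])[C:2](C)=[C:8]=N`. In both reactants O9 sits on C8, the carbon that bears the imine nitrogen. C8 is bonded to C2, and C2 is double-bonded to C5. C2 and C5 each bear a methyl group. In the product O9 sits on C5. C5-O9 forms. C8-O9 breaks. C2-C5 drops to a single bond. C8-C2 rises to a double bond. The reacting atoms make a ring of four atoms at the transition state.

What is changed? Only the group on O9, methyl or hydrogen. It sits directly on the atom that trades one bond for another.

Now the expectation from the structures alone. The forecaster pictured a migrating oxygen with partial bonds to both carbon ends at once and with some charge separated. The forecaster reasoned that a methyl group would make the oxygen give electrons to C5 more readily. It reasoned that the methyl group would also steady whatever partial charge gathers on O9. The forecaster thought the bond from C8 to O9 would be slightly weaker with the alkyl group in place. It expected some cost from the methyl group sitting near its neighbours, and it judged that this cost should be small. Weighing these, the forecaster expected the methyl member to have a somewhat easier climb.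

I need a convention for energies: energies are given in electronic energy at B3LYP-D3/TZVP in the gas phase, unless something else is named, and a barrier is counted from the reactant as the data set optimised it on its own. The energies are the RGD1 data set's own, at B3LYP-D3/TZVP; the set assigned each saddle point to its reaction with a trained classifier and reports no path followed from any of them at a DFT level; bond orders and charges are ours, at B3LYP-D3(BJ)/def2-SVP on the data set's geometries.

I commit to the barriers now. The calculation gives this much: the barrier in electronic energy at B3LYP-D3/TZVP in the gas phase (above the reactant as the data set optimised it on its own) of the methyl member lies 6.6 kcal/mol below that of the hydrogen member. On which member: the blind forecast that the methyl member would have the lower barrier holds: the barrier in electronic energy at B3LYP-D3/TZVP in the gas phase (above the reactant as the data set optimised it on its own) for the hydrogen member, 73.1 kcal/mol, is higher than that for the methyl member, 66.5 kcal/mol. On the size of the gap: the blind forecast of 2.0 kcal/mol for the gap by which the methyl member would lie below the other, both barriers taken in electronic energy at B3LYP-D3/TZVP in the gas phase (above the reactant as the data set optimised it on its own), came out 4.6 kcal/mol too small.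

Now the two saddle points, one bond at a time. A word on the quantities: bond orders are Wiberg bond orders in the IAO basis and charges are IAO charges, at B3LYP-D3(BJ)/def2-SVP on the data set's geometries. The changed group stands on O9. I ask about C8-O9 and C5-O9 in each member. C8-O9 is further along than C5-O9 at the transition state of the methyl member. In the other picture, at the transition state of the hydrogen member, C8-O9 and C5-O9 are about equally far along. On how evenly the bonds change: the synchronicity at the transition state of the hydrogen member, 0.98, is larger than that at the transition state of the methyl member, 0.81.

Next the charges on the reacting atoms. For the oxygen, the charge on O9 at the transition state of the hydrogen member, -0.55 e, is more negative than that at the transition state of the methyl member, -0.49 e. For the carbon that receives it, the charge on C5 at the transition state of the hydrogen member, 0.12 e, is more positive than that at the transition state of the methyl member, 0.09 e. What is shared comes next: the two members are about the same in the mean share of their change in bond order that the two forming and breaking bonds have made and the charge on C8, all at the transition state. On position, the transition state is central in both members.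

Finally the product side of the step: the reaction energy in electronic energy at B3LYP-D3/TZVP in the gas phase (between the molecules of the two sides, each as the data set optimised it on its own) for the methyl member, 17.3 kcal/mol, is lower than that for the hydrogen member, 21.5 kcal/mol.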